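The groups at the reacting atoms can be read straight off the reaction as drawn: `[CH:2]#[N+:1][NH-:4].CC(C)[C:3](C)=[CH2:9]>>CC(C)[C@:3]1(C)[CH:2]=[N:1][NH:4][CH2:9]1`. In the alkene `[CH2:9]=[C:3](C)C(C)C`, C3 carries a methyl group and an isopropyl group, and its double-bond partner C9 is a methylene end with two hydrogens and no carbon group. In the nitrile imine `[CH:2]#[N+:1][NH-:4]`, C2 carries one hydrogen, N4 carries one hydrogen, and the central N1 has no group of its own. So every carbon substituent on the reacting atoms stands at C3, and the chain C2, N1, N4 bears hydrogens alone.

As drawn, from left to right, this step is a 1,3-dipolar cycloaddition of a nitrile imine to an alkene.

Where do the formal charges stand? The nitrile imine is drawn with a positive charge on N1 and a negative charge on N4, and the molecule as a whole is neutral. The alkene and the product carry no formal charges.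

Which new bonds join the two molecules? Two bonds form. C2-C3 forms between the carbon end of the nitrile imine and the alkene carbon that bears the methyl and isopropyl groups. N4-C9 forms between the nitrogen end and the methylene carbon.

What happens to the bonds already there? C2-N1, drawn as a triple bond, drops to a double bond. C3-C9 drops to a single bond. N1-N4 is drawn as a single bond on both sides. No bond breaks as drawn, and the product `CC(C)[C@]1(C)C=NNC1` holds every atom of both reactants.

What does the product look like? It is a ring of five atoms, running C3, C2, N1, N4, C9 and back to C3. C2-N1 is the one double bond of the ring. C2 and N4 each keep their hydrogen, and C9 is now a methylene link between N4 and C3. C3 has four carbon neighbours: C2, C9, the methyl carbon and the isopropyl group's central carbon.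

What joins the two ends of the path? At the saddle point, the reacting atoms stand in a ring of five atoms, and the path runs from there down to the reactants on one side and to the product on the other.

A bond's progress is the share made of its change in Wiberg bond order from end to end of the path; the energies, electronic, in the gas phase, at B3LYP-D3(BJ)/def2-SVP, count from the complex of the two partners. 14.0 kcal/mol is the barrier, -53.6 kcal/mol the reaction energy. The saddle point in numbers: C2-C3 2.30 Å (bond order 0.26) and N4-C9 2.40 Å (bond order 0.24).

26%: so far, on the mean, the two forming bonds have come at the saddle point; over 273 steps of the class, computed alike, the median is 23%, and the middle eight tenths run from 19% to 26%: this step lies at the upper edge of that span, within a point of its end. Halved at the median of their reaction energies, -56.0 kcal/mol, these steps show a median of 22% at the saddle points of the more downhill half and of 25% in the other half: in this class the bonds have come less far at the saddle points of the more downhill steps; this step is of the less downhill half. Three classes computed alike, in the order of their median reaction energies, each with that median and with the median of how far the bonds have come at its saddle points: this step's own class, 273 steps: -56.0 kcal/mol, 23%; 32 steps of the kind a cycloreversion of a primary ozonide to a carbonyl oxide and a carbonyl compound: -10.1 kcal/mol, 54%; 45 steps of the kind a loss of dihydrogen from a cyclohexa-1,4-diene to an arene: -3.4 kcal/mol, 47%. Within 4 points of the median of this step's class: there lie eight of ten or more of its steps, and so much a next step of the class has to allow for; less far the more downhill that next step is.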